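The reactant is an allyl vinyl ether: one stereogenic carbon carries a benzyl group, a vinyl group and a vinyloxy group, and the phenyl ring stays as it is throughout. `c1ccc(C[C@@H:2]([O:9][CH:6]=[CH2:3])[CH:1]=[CH2:4])cc1>>c1ccc(C/[CH:2]=[CH:1]\[CH2:4][CH2:3][CH:6]=[O:9])cc1` As drawn, C3-C4 forms between the two terminal methylene carbons and O9-C2 breaks at the stereogenic carbon; the product is an open-chain aldehyde with a cis alkene next to the benzyl methylene. The reacting atoms form a ring of six atoms at the transition state, in a boat shape.

Reactant end of the path, transition state, product end: in that order, the Wiberg orders (IAO basis, at B3LYP-D3(BJ)/def2-SVP) of the bonds that change: C3-C4 0.00, 0.28, 0.99; O9-C2 0.92, 0.35, 0.00; C6-O9 1.08, 1.42, 1.93; C2-C1 1.01, 1.37, 1.92; C3-C6 1.86, 1.52, 1.00; C1-C4 1.97, 1.56, 1.02. O9-C2 is the ether bond to the carbon that bears the benzyl group, and C3-C4 joins the two alkene ends; the calculation finds that at the transition state O9-C2, which breaks, has gone through 62% of its change in bond order, the most among the bonds that form or break, and C3-C4, which forms, through 28%, the least. The synchronicity at the transition state is 0.63: it is counted only over the bonds that form or break (C3-C4 and O9-C2), not over those that only change their order, and 1 would mean that all of them have gone through the same share of their change in bond order. In the mode that belongs to the single imaginary frequency of 384i cm-1 at the transition state, C3-C4 and O9-C2 share the stretching of the two forming and breaking bonds about evenly: 51% and 49%.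

In e, and once more in the order reactant end of the path, transition state, product end, the labelled atoms bear these IAO charges, at B3LYP-D3(BJ)/def2-SVP: C3 -0.40, -0.34, -0.28; C6 0.07, 0.15, 0.28; O9 -0.34, -0.44, -0.38; C2 0.09, 0.03, -0.13; C1 -0.14, -0.17, -0.16; C4 -0.29, -0.22, -0.24. O9 is the ether oxygen of the reactant, set between the vinyl carbon C6 and the stereogenic carbon C2, and it is the aldehyde oxygen of the product; among the labelled atoms O9 has become more negative by 0.10 e on the way to the transition state, more than any other. The Wiberg orders of an atom's own changing bonds, summed at the reactant end of the path, then at the transition state, then at the product end: O9 (O9-C2 and C6-O9): 2.00, 1.77, 1.93, with its lowest value at the transition state.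

For the passage of this allyl vinyl ether through the boat-shaped ring of six atoms, the computed result is a 37.4 kcal/mol barrier in electronic energy above the reactant at its lowest located minimum at ωB97M-V/def2-TZVP//B3LYP-D3(BJ)/def2-SVP in the gas phase.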